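Drawn as a reaction, the difluoromethyl member reads `Br[c:1]1o[cH:9][cH:6][cH:3]1.FC(F)[CH:8]=[O:4]>>FC(F)[C@@H:8]1[C@@H:9]2O[C@@:1](Br)([CH:3]=[CH:6]2)[O:4]1`. The furan `Br[c:1]1[cH:3][cH:6][cH:9]o1` carries bromine on C1 and a hydrogen on C9, and it meets the aldehyde `[O:4]=[CH:8]C(F)F` at C8 and O4. The other member uses the same furan with the aldehyde `[O:4]=[CH:8]C1OCCO1`, which bears a 1,3-dioxolan-2-yl group on C8 where the first aldehyde bears the difluoromethyl group. Two bonds form, C9-C8 and C1-O4, and the varied group stands on C8, an atom of one of them. C8-O4 drops to a single bond, C9-C6 drops to a single bond, C3-C1 drops to a single bond, and C6-C3 rises to a double bond. The products are the bicyclic `FC(F)[C@H]1O[C@]2(Br)C=C[C@H]1O2` and `Br[C@]12C=C[C@H](O1)[C@H](C1OCCO1)O2`.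

The forecaster reasoned that the furan ring would supply the electrons and that the aldehyde would accept them. It reasoned that the decisive factor would be how electrophilic the carbonyl would be. The forecaster argued that two fluorines on the carbon next to C8 would withdraw electrons more strongly than two alkoxy oxygens on that carbon. It thought that those oxygens could also give a little electron density back. The forecaster expected the difluoromethyl member to have the lower barrier, and it estimated the gap in electronic energy.

The setting, unless another is named: electronic energy, ωB97M-V/def2-TZVP//B3LYP-D3(BJ)/def2-SVP, the gas phase, with a barrier measured from the separated molecules. The blind forecast that the difluoromethyl member would have the lower barrier holds: the barrier in electronic energy above the separated molecules at ωB97M-V/def2-TZVP//B3LYP-D3(BJ)/def2-SVP in the gas phase for the 1,3-dioxolan-2-yl member, 20.3 kcal/mol, is higher than that for the difluoromethyl member, 17.8 kcal/mol. On the size of the difference, the blind forecast of 2.0 kcal/mol for the gap by which the difluoromethyl member would lie below the other, both barriers taken in electronic energy above the separated molecules at ωB97M-V/def2-TZVP//B3LYP-D3(BJ)/def2-SVP in the gas phase, came out 0.5 kcal/mol too small, which counts as a hit. For this one change on C8, the barrier in electronic energy above the separated molecules at ωB97M-V/def2-TZVP//B3LYP-D3(BJ)/def2-SVP in the gas phase of the 1,3-dioxolan-2-yl member lies 2.5 kcal/mol above that of the difluoromethyl member.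

The next place to look is the transition state of each member, where the ring of six reacting atoms is exo in both. The charges are IAO charges and the bond orders are of Wiberg's kind, in the IAO basis, at B3LYP-D3(BJ)/def2-SVP. The group stands on C8. The questions then concern C9-C8, the new bond at that carbon, then C1-O4, then the charges on C9, C1, C8 and O4. The two members are about the same in the C9-C8 distance, the C1-O4 distance, the charge on C9, the charge on C1, the charge on C8 and the charge on O4, all at the transition state. Each member also has its own balance between the new bonds: C9-C8 is further along than C1-O4 at the transition state of the difluoromethyl member, and at the transition state of the 1,3-dioxolan-2-yl member, C9-C8 is further along than C1-O4. Placed along the path, the transition state is central in both members.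

The step ends at the two bicyclic products. For these, the reaction energy in electronic energy between the separate, relaxed molecules of the two sides at ωB97M-V/def2-TZVP//B3LYP-D3(BJ)/def2-SVP in the gas phase for the difluoromethyl member, -6.5 kcal/mol, is lower than that for the 1,3-dioxolan-2-yl member, -4.0 kcal/mol. The same pair of barriers can also be taken from the method that supplied the geometries: the barrier in electronic energy above the separated molecules at B3LYP-D3(BJ)/def2-SVP in the gas phase for the difluoromethyl member, 15.5 kcal/mol, is lower than that for the 1,3-dioxolan-2-yl member, 18.2 kcal/mol.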